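`C=C[C:7]#[N+:6][O-:9].CC(C)/[CH:1]=[CH:8]/[N+](=O)[O-]`

C7-C1 and O9-C8 are the two bonds to be made in `C=C[C:7]#[N+:6][O-:9].CC(C)/[CH:1]=[CH:8]/[N+](=O)[O-]>>C=C[C:7]1=[N:6][O:9][C@H:8]([N+](=O)[O-])[C@H:1]1C(C)C`, and C7-N6 and C1-C8 are the two connections that give up part of a multiple bond.

The step drawn here, read from left to right, is a 1,3-dipolar cycloaddition of a nitrile oxide to an alkene.

In the nitrile oxide `C=C[C:7]#[N+:6][O-:9]`, C7 carries a vinyl group and is triple-bonded to N6, which bears a formal positive charge; N6 is singly bonded to O9, which bears a formal negative charge. The alkene `CC(C)/[CH:1]=[CH:8]/[N+](=O)[O-]` has its double bond between C1 and C8, with an isopropyl group and a hydrogen on C1 and a nitro group and a hydrogen on C8; the isopropyl and nitro groups are drawn trans across that double bond. The product side holds one molecule, `C=C[C:7]1=[N:6][O:9][C@H:8]([N+](=O)[O-])[C@H:1]1C(C)C`, with a ring of five atoms in the sequence C7, N6, O9, C8, C1. In this ring, C1-C8 is a single bond and C7-N6 is a double bond, and neither N6 nor O9 carries a formal charge. No pair of atoms loses its connection altogether. C1 and C8 are stereocentres in the product, each drawn with a defined configuration.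

The comparison is of electronic energies in the gas phase; the geometries come from B3LYP-D3(BJ)/def2-SVP and stay the same at both levels; each reaction energy is taken between the separate, relaxed molecules of the two sides.

The reaction energy of this step is -46.7 kcal/mol at M06-2X/def2-TZVP, -51.1 kcal/mol at ωB97M-V/def2-TZVP: a shift of -4.4 kcal/mol.

In this class, with 1,539 steps counted, the median shift is -4.3 kcal/mol, with eight of ten between -5.1 kcal/mol and -3.3 kcal/mol; among those counted, this step lies inside that span.

As to a further step of the class, the reaction energy at ωB97M-V/def2-TZVP is estimated as the one at M06-2X/def2-TZVP less 4.3 kcal/mol, with a margin of 1.0 kcal/mol, that span's farthest reach from its median; the margin tells how well the one level can stand in for the other in this class, not how accurate either is.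

Worked on this step, -46.7 kcal/mol less 4.3 kcal/mol makes -51.0 kcal/mol; the value computed at ωB97M-V/def2-TZVP is -51.1 kcal/mol, 0.1 kcal/mol away, inside the margin.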